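What exactly happens to the atoms when this nitrone meets this imine?

Let us read the groups off the reaction as drawn, `C/[CH:5]=[N+:2](/C)[O-:6].C/[N:9]=[CH:4]/CC(F)(F)F>>C[C@H:5]1[N:2](C)[O:6][C@@H:4](CC(F)(F)F)[N:9]1C`. As drawn, from left to right, this step is a 1,3-dipolar cycloaddition of a nitrone to an imine. The nitrone stands on the left. Its carbon C5 bears a methyl group and one hydrogen and is double-bonded to N2. N2 bears its own methyl group and O6, and the drawing gives N2 a formal positive charge and O6 a formal negative charge. The imine stands on the right. Its nitrogen N9 bears a methyl group and is double-bonded to C4. C4 bears one hydrogen and a methylene group, and that methylene carries the trifluoromethyl group.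

Two new bonds form: C5-N9 joins the nitrone's carbon to the imine's nitrogen, and O6-C4 joins the nitrone's oxygen to the imine's carbon. C5-N2 drops to a single bond, and N9-C4 drops to a single bond. The product drawing has no formal charge on N2 or O6. The product is a ring of five atoms, in the sequence C5, N2, O6, C4, N9, and the drawing fixes the configuration at C5 and C4.

A solvent model enters by single points alone, on the geometries optimised in the gas phase; a barrier is counted from the separated molecules; barriers are told in electronic energy, at B3LYP-D3(BJ)/def2-SVP. This step's barrier is 7.3 kcal/mol in the gas phase and 9.3 kcal/mol in a conductor-like polarizable continuum model of toluene: the change of medium shifts the barrier by +2.0 kcal/mol. Across the 63 steps counted in this class, the median shift of the barrier is +1.9 kcal/mol; eight of ten lie between +1.2 kcal/mol and +2.5 kcal/mol; this step, itself counted, lies within that span. Turning to a further step of this class, add 1.9 kcal/mol to the value in the gas phase, and the result estimates that step's barrier in the conductor-like model of toluene; that estimate has a margin of 0.7 kcal/mol, the farthest that the span runs from its median; the margin speaks of the shift alone and leaves open whether the continuum model is right. Carried out on this step, the rule gives 7.3 kcal/mol plus 1.9 kcal/mol, that is 9.2 kcal/mol; computed in the conductor-like model of toluene, the barrier is 9.3 kcal/mol; the two lie 0.1 kcal/mol apart, inside the margin; the barrier in the gas phase, left as it is, lies 2.0 kcal/mol from the value computed in the conductor-like model of toluene.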